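A: Read the reactant as drawn, `CO[CH2:4][C@@H:7]1[NH:3][CH2:5]1`. C7 is a ring carbon of a three-membered ring with N3 and C5. Outside the ring C7 is bonded to C4, and C4 bears H4 and a methoxy oxygen.

B: And the products?

A: `CO[CH:4]=[CH2:7]` and `[NH:3]=[CH2:5]`. Both ring bonds at C7 go: C7-C5 breaks and C7-N3 breaks. C4-H4 breaks, and C7-H4 forms. C4-C7 rises to a double bond, and C5-N3 rises to a double bond.

B: What would one expect from the structures alone?

A: The forecaster reasoned that two sigma bonds of the ring would be given up in one motion. It reasoned that the opening of the small ring and two new pi bonds should repay only part of that cost. The forecaster thought the methoxy oxygen would help somewhat by stabilising positive character on C4 as the hydrogen departs. From this it expected a very high barrier.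

B: And the hydrogen?

A: The forecaster pictured H4 between C4 and C7 in a three-centre arrangement and expected it to sit closer to C7 than to C4. It expected the forming bond to be slightly further along than the breaking one.

B: Whose numbers are we about to quote?

A: That comes next, in full.

The energies at B97-D3/def2-mSVP are electronic energies in the gas phase, each side as the set optimised it, the molecules of a side together as one complex: the energies and the saddle point come from the data set of Grambow, Pattanaik and Green, which checked that the motion of the imaginary mode fits the bonds that change and reports no path followed down from the saddle point. Ours, at B3LYP-D3(BJ)/def2-SVP on the set's geometries, are the bond orders (Wiberg, IAO basis), the IAO charges and any energy named at that level.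

B: Where does H4 sit at the saddle point?

A: On the two bonds to hydrogen: C4-H4 at the transition state, 1.23 Å, is shorter than C7-H4, 1.45 Å. The forecast that H4 would sit closer to C7 than to C4 does not hold. On the forming bond: the blind forecast of 1.30 Å for C7-H4 at the transition state is 0.15 Å shorter than the calculated value and counts as a hit. On the breaking bond: the forecast of 1.36 Å for C4-H4 is 0.13 Å longer than the calculated value and counts as a hit.

B: How far has each come in bond order?

A: On the shares: C7-H4 has made 33% of its change in bond order, and C4-H4 has made 37% of its change in bond order. On these two bonds: the blind forecast that C7-H4 would be further along than C4-H4 at the transition state does not hold: at the transition state, C4-H4 and C7-H4 are about equally far along.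

B: And the ring bonds at C7?

A: The calculation gives C7-C5 at 2.41 Å at the transition state and C7-N3 at 2.77 Å. On their shares: C7-C5 has made 85% of its change in bond order, and C7-N3 has made 88% of its change in bond order. Set against the hydrogen shift: C7-C5 is further along than C7-H4 at the transition state, and C7-N3 is further along than C4-H4 at the transition state.

B: What does C7 carry with both ring bonds opened that much?

A: The calculation gives a charge of -0.03 e on C7 in the reactant and a charge of -0.35 e on C7 at the transition state.

B: Which side does the saddle point look like?

A: On its position: the saddle point is late.

B: How high is the climb?

A: The calculation gives a barrier of 82.2 kcal/mol above the reactant. On the barrier: the blind forecast of 78.0 kcal/mol for the barrier lies 4.2 kcal/mol under the calculated value.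

B: And the two sides against each other?

A: The calculation gives a reaction energy that comes to 3.9 kcal/mol. For the way back it gives a reverse barrier above the products' complex that comes to 78.2 kcal/mol.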